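Two bonds carry this step in `C[C:9]#[C:2][CH2:1][N@+:7](C)(c1ccco1)[O-:8]>>C[C:9](=[C:2]=[CH2:1])[O:8][N:7](C)c1ccco1`: C9-O8 forms and C1-N7 breaks. C2-C1 rises to a double bond. C9-C2 goes from the triple bond drawn on the left to the double bond drawn on the right. N7 bears a positive formal charge and O8 a negative one, and the product as drawn has neither. The furan ring and both methyl groups ride along unchanged. The step drawn here, read from left to right, is a [2,3] shift of propargylamine N-oxides to O-allenyl hydroxylamines.

One saddle point stands between these two structures. How high is it? Which number do I call the barrier? What happens to that number when I change the kind of energy, and what happens when I change the level?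

I fix my terms before I quote anything. Unless something else is named, barriers are counted from the reactant at its lowest located minimum and given in electronic energy, in the gas phase, at ωB97M-V/def2-TZVP//B3LYP-D3(BJ)/def2-SVP. The calculation gives a barrier of 18.1 kcal/mol at ωB97M-V/def2-TZVP//B3LYP-D3(BJ)/def2-SVP in the gas phase, in electronic energy, above the reactant at its lowest located minimum.

Now I walk through the kinds of energy, one at a time. Zero-point energy comes in with a barrier of 16.5 kcal/mol at ωB97M-V/def2-TZVP//B3LYP-D3(BJ)/def2-SVP in the gas phase, in electronic energy with zero-point energy, above the reactant at its lowest located minimum. For enthalpy I write down a barrier of 16.5 kcal/mol at ωB97M-V/def2-TZVP//B3LYP-D3(BJ)/def2-SVP in the gas phase, in enthalpy, above the reactant at its lowest located minimum. Free energy is next, and I note a barrier of 16.1 kcal/mol at ωB97M-V/def2-TZVP//B3LYP-D3(BJ)/def2-SVP in the gas phase, in free energy (harmonic, 1 atm), above the reactant at its lowest located minimum.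

The treatment of low modes after Grimme gives each vibration an entropy between that of a harmonic oscillator and that of a free rotor, the softer vibration lying closer to the rotor, while zero-point energy and enthalpy stay harmonic. That treatment brings a barrier of 16.3 kcal/mol at ωB97M-V/def2-TZVP//B3LYP-D3(BJ)/def2-SVP in the gas phase, in free energy (low modes after Grimme, 1 atm), above the reactant at its lowest located minimum.

The standard state is the last change of kind. Harmonic modes now give a barrier of 16.1 kcal/mol at ωB97M-V/def2-TZVP//B3LYP-D3(BJ)/def2-SVP in the gas phase, in free energy (harmonic, 1 M), above the reactant at its lowest located minimum. Low modes after Grimme give a barrier of 16.3 kcal/mol at ωB97M-V/def2-TZVP//B3LYP-D3(BJ)/def2-SVP in the gas phase, in free energy (low modes after Grimme, 1 M), above the reactant at its lowest located minimum.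

Now I hold the geometries still and change the level alone. The barrier in electronic energy above the reactant at its lowest located minimum in the gas phase, always with the saddle point and the minima on both sides as optimised at B3LYP-D3(BJ)/def2-SVP, comes to 10.0 kcal/mol at B3LYP-D3(BJ)/def2-SVP, 19.3 kcal/mol at M06-2X/def2-TZVP, 13.8 kcal/mol at PBE0-D3(BJ)/def2-TZVP, 15.5 kcal/mol at ωB97X-D/def2-SVP and 18.1 kcal/mol at ωB97M-V/def2-TZVP.

I measure each shift from the level of the geometry itself. From B3LYP-D3(BJ)/def2-SVP to M06-2X/def2-TZVP//B3LYP-D3(BJ)/def2-SVP the barrier, counted from the reactant at its lowest located minimum, rises by 9.3 kcal/mol; both barriers are in electronic energy in the gas phase. Next, from B3LYP-D3(BJ)/def2-SVP to PBE0-D3(BJ)/def2-TZVP//B3LYP-D3(BJ)/def2-SVP the barrier, counted from the reactant at its lowest located minimum, rises by 3.8 kcal/mol; both barriers are in electronic energy in the gas phase. And from B3LYP-D3(BJ)/def2-SVP to ωB97X-D/def2-SVP//B3LYP-D3(BJ)/def2-SVP the barrier, counted from the reactant at its lowest located minimum, rises by 5.5 kcal/mol; both barriers are in electronic energy in the gas phase.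

Where does the step lead? It ends at `C=C=C(C)ON(C)c1ccco1`. The step has a reaction energy of -26.2 kcal/mol at B3LYP-D3(BJ)/def2-SVP in the gas phase, in electronic energy, between the minima at the two ends of the path. It has a reaction energy of -19.8 kcal/mol at ωB97M-V/def2-TZVP//B3LYP-D3(BJ)/def2-SVP in the gas phase, in electronic energy, between the minima at the two ends of the path.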